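`O=[C:2]=[C:6](Cl)Cl.COCC[C:3]#[CH:4]`

Two chlorine atoms sit on C6 of the ketene `O=[C:2]=[C:6](Cl)Cl`, and the neighbouring C2 carries the oxygen. In the alkyne `COCC[C:3]#[CH:4]`, a methoxyethyl chain stands on C3 and a hydrogen on C4, at the open end of the triple bond. The reaction as drawn is `O=[C:2]=[C:6](Cl)Cl.COCC[C:3]#[CH:4]>>COCC[C:3]1=[CH:4][C:2](=O)[C:6]1(Cl)Cl`.

The step drawn here, read from left to right, is a [2+2] cycloaddition of a ketene with an alkyne to a cyclobutenone.

Which atoms do the new bonds join? C6-C3 forms between the chlorine-bearing carbon of the ketene and the chain-bearing carbon of the alkyne. C2-C4 forms between the carbonyl carbon and the alkyne carbon that carries the hydrogen.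

What becomes of the multiple bonds between these atoms? C6-C2, double in the ketene, drops to a single bond. C4-C3, triple in the alkyne, is a double bond in the product.

What is new in the product? It has a four-membered ring of carbon atoms. C2 is now a ring carbonyl carbon, C6 a ring carbon with four single bonds, and C3 and C4 are the two ends of the ring's double bond.

On geometries from B3LYP-D3(BJ)/def2-SVP throughout: electronic energies in the gas phase, with barriers from the separated molecules.

At M06-2X/def2-TZVP this step's barrier is 13.2 kcal/mol, at ωB97M-V/def2-TZVP 14.0 kcal/mol: a move by +0.8 kcal/mol. In its class 102 steps are computed alike, median move -0.8 kcal/mol; eight of ten are found in the span from -1.5 kcal/mol to 0.0 kcal/mol: this step lies over the upper end of that span. On a next step computed alike the M06-2X/def2-TZVP barrier and the class's median together estimate the barrier that ωB97M-V/def2-TZVP would give, allowance 0.8 kcal/mol: among the steps counted the allowance covered eight of ten or more. Taken as it is, this step's barrier at M06-2X/def2-TZVP misses the one at ωB97M-V/def2-TZVP by 0.8 kcal/mol; counting the median in, the sum is 12.4 kcal/mol, the distance 1.6 kcal/mol: outside the allowance; for this one step adding the median widens the miss. This step does not belong to the 102 steps counted.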